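`N#Cc1ccc[c:2]([CH-:7][O:8][CH2:9][CH:4]=[CH2:1])c1`

C1-C7 has to be made and C9-O8 has to be broken, and the step that does both is drawn as `N#Cc1ccc[c:2]([CH-:7][O:8][CH2:9][CH:4]=[CH2:1])c1>>N#Cc1ccc[c:2]([C@@H:7]([CH2:1][CH:4]=[CH2:9])[O-:8])c1`. As drawn, from left to right, this step is a [2,3]-Wittig rearrangement.

Read the left side atom by atom. C7 carries the formal negative charge and stands between O8 and the aromatic ring, which it joins at C2. The ring also bears a cyano group, meta to C2. O8 is linked to C9, C9 to C4, and C4 holds the double bond to C1, a methylene end. Counting along the chain from O8, the atoms run C9, C4, C1, and the new bond reaches from C1 back to C7.

Now the right side. C7 is bonded to C1, O8 carries the negative charge, and C9 is the methylene end of the double bond. The three-carbon chain is tied to O8 through C9 on the left and to C7 through C1 on the right. In the drawing, C4-C9 rises to a double bond and C1-C4 drops to a single bond. O8 stays attached to C7 on both sides of the arrow, C7 keeps its one hydrogen, and the ring and the cyano group are drawn alike on both sides. As drawn, C7 is a stereocentre on the right.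

The structures say which bonds are involved, and the path comes next. Throughout, unless the sentence names something else, read every energy as electronic energy at B3LYP-D3(BJ)/def2-SVP in the gas phase and every barrier as measured from the minimum at the reactant end of the path. Likewise, charges are IAO charges and bond orders are Wiberg bond orders in the IAO basis.

Start with the atoms C1 and C7, and C9 and O8: at 1% of the stretch of the path in which the bonds change, the electronic energy at B3LYP-D3(BJ)/def2-SVP in the gas phase is 1.8 kcal/mol above the minimum at the reactant end of the path, with C1-C7 at 2.96 Å (bond order 0.05), C9-O8 at 1.46 Å (0.90).

Where does the transition state lie? The transition state is reached at 16% of the stretch of the path in which the bonds change.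

How high is it? The calculation gives a barrier of 5.2 kcal/mol above the minimum at the reactant end of the path, in electronic energy at B3LYP-D3(BJ)/def2-SVP in the gas phase. Beside that stands a barrier of 11.2 kcal/mol above the minimum at the reactant end of the path, in electronic energy at ωB97M-V/def2-TZVP//B3LYP-D3(BJ)/def2-SVP in the gas phase.

How far have C1-C7 and C9-O8 come at the transition state? The two forming and breaking bonds have made 26% of their change in bond order at the transition state, on average: by that measure (under 40% early, over 60% late) it is early; where it lies on the way, in per cent of the stretch, is another measure.

Do these two bonds change together or one after the other? Along the path C9-O8 changes before C1-C7. In numbers, C9-O8 is half changed at 19% of the stretch of the path in which the bonds change, and C1-C7 is half changed at 81% of that stretch. The path runs in two stages through a single transition state, with no minimum between them.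

Look once more at C1 and C7, and at C9 and O8: at 75% of the stretch of the path in which the bonds change, the electronic energy at B3LYP-D3(BJ)/def2-SVP in the gas phase is 8.3 kcal/mol below the minimum at the reactant end of the path, with C1-C7 at 2.21 Å (bond order 0.36), C9-O8 at 2.85 Å (0.08).

From the point at 75% of that stretch the energy has 9.3 kcal/mol yet to fall to the minimum at the product end of the path. The calculation puts the step at a -17.6 kcal/mol reaction energy between the minima at the two ends of the path, in electronic energy at B3LYP-D3(BJ)/def2-SVP in the gas phase.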